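`C[CH:8]=[N+:7]=[N-:2].C/[N:5]=[CH:9]/CC(F)(F)F`

I start with the ring of five atoms in which the bonds change: C8, N7, N2, N5 and C9. The step as drawn is `C[CH:8]=[N+:7]=[N-:2].C/[N:5]=[CH:9]/CC(F)(F)F>>C[C@@H:8]1[N:7]=[N:2][N:5](C)[C@H:9]1CC(F)(F)F`. As drawn, from left to right, this step is a 1,3-dipolar cycloaddition of a diazo compound to an imine. Partner A is `C[CH:8]=[N+:7]=[N-:2]`, which bears N2, N7 and C8, and partner B is `C/[N:5]=[CH:9]/CC(F)(F)F`, which bears N5 and C9.

I read the drawing now. Two bonds form, C8-C9 and N2-N5. C8-N7 drops to a single bond. C9-N5 drops to a single bond. N7 carries the formal plus charge and N2 the formal minus charge. C8 bears a methyl group. N5 bears a methyl group too. C9 bears a methylene group, and that methylene is joined to the trifluoromethyl group. Three questions stand open. Which new bond has come further at the saddle point? Which partner gives up electrons? How high is the climb?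

Lengths come next. The optimised saddle point has C8-C9 at 2.10 Å and N2-N5 at 2.22 Å at the transition state. I set the ring of the product beside it, with a C8-C9 distance of 1.55 Å at the product end of the path and an N2-N5 distance of 1.37 Å.

I want a scale for progress now. Here, charges are IAO charges and bond orders are Wiberg bond orders in the IAO basis, at B3LYP-D3(BJ)/def2-SVP. How far has each new bond come? I read C8-C9 with a bond order of 0.43 at the transition state and N2-N5 with a bond order of 0.30. C8-C9 stands at 45% of its change in bond order, and N2-N5 stands at 26% of its change in bond order. C8-C9 is further along than N2-N5 at the transition state.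

What about the old bonds of the ring? I find C8-N7 with a bond order of 1.20 at the transition state, C9-N5 with a bond order of 1.53 and N7-N2 with a bond order of 2.33.

Where on the path am I? The saddle point is early, and the path has a single stage.

Now the electrons. Partner A has given up 0.17 e of charge at the transition state, and partner B has taken up 0.17 e of charge at the transition state.

On to the climb. Energies are given in electronic energy at ωB97M-V/def2-TZVP//B3LYP-D3(BJ)/def2-SVP in the gas phase, unless something else is named, and a barrier is counted from the separated molecules. The calculation gives a 16.5 kcal/mol barrier in electronic energy above the separated molecules at ωB97M-V/def2-TZVP//B3LYP-D3(BJ)/def2-SVP in the gas phase.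

What does it cost to bend each partner into shape? The electronic distortion energy of partner B at B3LYP-D3(BJ)/def2-SVP in the gas phase, 12.9 kcal/mol, is smaller than that of partner A, 21.1 kcal/mol. I write out the balance at that level. The 21.1 kcal/mol of electronic energy to distort partner A, the 12.9 kcal/mol of electronic energy to distort partner B and the electronic interaction energy of -21.2 kcal/mol between them add up to the barrier of 12.8 kcal/mol in electronic energy above the separated molecules at B3LYP-D3(BJ)/def2-SVP in the gas phase.

Where does the step end? It ends with a reaction energy of -31.7 kcal/mol in electronic energy between the separate, relaxed molecules of the two sides at ωB97M-V/def2-TZVP//B3LYP-D3(BJ)/def2-SVP in the gas phase.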